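I start with what is drawn. The reactant is `CC1(N)CC(C)(O)C1(C)O`, with labels `CC1(O)C[C:8](C)(N)[C:4]1(C)[OH:5]`. It holds a ring of four carbons. C4 is a ring carbon with a methyl group and the hydroxyl oxygen O5, and O5 carries H5. C8 is the ring carbon next to it, with a methyl group and an amino group. The other neighbour of C4 in the ring bears a methyl group and a second hydroxyl group. A methylene carbon completes the ring.

Now the product, `CC(O)(C[CH:8](C)N)[C:4](C)=[O:5]`. The ring is gone. C8-C4 breaks. O5-H5 breaks. C8-H5 forms. C4-O5 rises to a double bond, so C4 ends as a ketone carbon. The reacting atoms at the transition state form a ring of four atoms: C4, O5, H5, C8.

What would one expect from this alone? The forecaster reasoned that a hydrogen handed straight across the breaking ring bond would be a cramped, costly transfer. It thought that opening the small ring and making a carbonyl group should help. The forecaster judged that the amino group would do little for the barrier. It expected a high barrier all the same. The forecaster reasoned that the ring bond should lengthen before the hydrogen could be handed over. It expected the bond from oxygen to hydrogen to change before the new bond from carbon to hydrogen. The forecaster pictured a transition state in the middle of the path, and it expected one single stage with no plateau.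

I need conventions before I walk the path. For the energies, barriers are counted from the minimum at the reactant end of the path; unless something else is named they are given in electronic energy, in the gas phase, at B3LYP-D3(BJ)/def2-SVP. For the bonds, the charges are IAO charges and the bond orders are of Wiberg's kind, in the IAO basis.

I step onto the climb and look at H5 between O5 and C8. Where do the three bonds stand? The calculation finds that at 25% of the stretch of the path in which the bonds change the electronic energy at B3LYP-D3(BJ)/def2-SVP in the gas phase is 68.0 kcal/mol above the minimum at the reactant end of the path, with C8-H5 at 1.69 Å (bond order 0.09), O5-H5 at 1.19 Å (0.46), C8-C4 at 1.98 Å (0.55).

Where is the top? The transition state comes at 31% of the stretch of the path in which the bonds change. There the path shows a barrier in electronic energy above the minimum at the reactant end of the path at B3LYP-D3(BJ)/def2-SVP in the gas phase that comes to 72.0 kcal/mol. Beside it, the second level yields a barrier in electronic energy above the minimum at the reactant end of the path at ωB97M-V/def2-TZVP//B3LYP-D3(BJ)/def2-SVP in the gas phase that comes to 74.6 kcal/mol. On the height, the blind forecast of 55.0 kcal/mol for the barrier in electronic energy above the minimum at the reactant end of the path at B3LYP-D3(BJ)/def2-SVP in the gas phase lies 17.0 kcal/mol under the calculated value.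

What of the bonds at the top? At the transition state, O5-H5 is further along than C8-H5. Likewise, at the transition state, C8-C4 is further along than C8-H5.

I also want each bond's midpoint. O5-H5 is half changed at 26% of the stretch of the path in which the bonds change. C8-C4 is half changed at 29% of that stretch. C8-H5 is half changed at 44% of that stretch. As to the sequence, the blind forecast that O5-H5 would change before C8-H5 along the path has the numbers leaning in its favour: they put O5-H5 ahead, though not by enough on every measure for a firm call.

Next, the place of the top as the bond changes tell it. The forecast that the transition state would be central holds: judged by how far the bond changes have come, the transition state is central.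

Now I go beyond the top, toward the open chain. What to look at there is the former H5 on C8 and the gap between C8 and C4. In the computed path, at 76% of the stretch of the path in which the bonds change the electronic energy at B3LYP-D3(BJ)/def2-SVP in the gas phase is 29.5 kcal/mol above the minimum at the reactant end of the path, with C8-H5 at 1.07 Å (bond order 0.75), O5-H5 at 1.87 Å (0.00), C8-C4 at 2.25 Å (0.06).

One question is left: how many stages does the path have? Regarding its shape, the blind forecast that the path would run in one stage holds: the path runs in one stage.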